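Bonds to make and break, labels on the atoms: `C=[C:3](C)[CH:2]=O.N[CH:1]=[O:7]>>C=[C:3](C)[C@@H:1](N)[O:7][CH:2]=O`. Sorted by what happens to the bonds, this step stands with steps that start from two molecules, from a public data set, recomputed alike, in which likewise a carbon-carbon bond forms, a carbon-oxygen bond forms, a carbon-carbon bond breaks and a carbon-oxygen double bond becomes a single bond. Of a structure only the changing bonds, and which of them have an atom in common, decide on membership; 10 non-hydrogen atoms is the largest member's size.

C3-C1 forms and C2-O7 forms. C3-C2 breaks, and C1-O7 drops to a single bond. All four share atoms: C3, C1, O7 and C2 each stand in two of these bonds. At the saddle point these reacting atoms form a ring of four atoms.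

One molecule, `C=[C:3](C)[CH:2]=O`, is methacrolein, an aldehyde whose carbonyl carbon C2 is attached to the alkene carbon C3. C3 carries a methyl group and a double bond to a methylene end; C2 carries a hydrogen and the aldehyde oxygen. The other, `N[CH:1]=[O:7]`, is formamide: C1 carries an amino group and a hydrogen, and has its double bond to O7.

New in `C=[C:3](C)[C@@H:1](N)[O:7][CH:2]=O` are the C3-C1 and C2-O7 bonds. C1 now bears C3, the amino group, a hydrogen and singly bound O7, and it is a stereocentre as drawn. O7 bridges C1 and C2, and C2 is now the carbon of a formate ester.

Gas phase, electronic energies, barriers from the separated molecules; the geometries come from B3LYP-D3(BJ)/def2-SVP. 62.6 kcal/mol at M06-2X/def2-TZVP, 63.6 kcal/mol at ωB97M-V/def2-TZVP: this step's barrier moves by +1.0 kcal/mol between the two. That move has a median of +0.9 kcal/mol in its class (73 steps computed alike) and runs from -0.5 kcal/mol to +1.5 kcal/mol in eight of ten: this step lies inside that span. Here the allowance outweighs the class's median move, +0.9 kcal/mol; for a next step of this class computed alike, add the class's median to its barrier at M06-2X/def2-TZVP and allow 1.4 kcal/mol either way for the barrier at ωB97M-V/def2-TZVP: it held in eight of ten or more of these steps. On this step itself the barrier at M06-2X/def2-TZVP lies 1.0 kcal/mol from the one at ωB97M-V/def2-TZVP; the median added brings it to 63.5 kcal/mol, 0.1 kcal/mol away: within the allowance. The 73 steps counted include this step.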